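As drawn in `[CH:6]#[N+:2][NH-:9].CCN(C)[C:8]#[N:5]>>CCN(C)[c:8]1[nH:9][n:2][cH:6][n:5]1`, C6 and N9 each bear one hydrogen, C8 bears an amino nitrogen carrying an ethyl and a methyl group, and N5 bears no substituent. One molecule is a chain of three heavy atoms: C6 is triply bonded to N2, which holds a formal positive charge, and N2 is singly bonded to N9, which holds a formal negative charge. The other molecule is a cyano group, C8 triply bonded to N5, attached to that amino nitrogen. The two ends of the chain add across the cyano group in one step: C6-N5 forms at one end and N9-C8 forms at the other, and no drawn bond breaks. These two new bonds close a ring of five atoms, which carries no formal charges and in which C6-N2 and N5-C8 are no longer triple bonds. N5 now bears C6 and C8, while C8 bears N5, N9 and the amino nitrogen.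

For this reaction's class there is a card (a summary in numbers, counted over reactions of one class), made from 55 reactions that we computed ourselves; as drawn, each is a 1,3-dipolar cycloaddition of a nitrile imine to a nitrile; they all pair a nitrile imine with a nitrile whose cyano group stands on a saturated carbon or an aromatic ring, a cyanoformate ester, a carbamoyl cyanide, a sulfonyl cyanide, or an N,N-disubstituted cyanamide. A barrier counts from the separated molecules; all energies are electronic, at ωB97M-V/def2-TZVP//B3LYP-D3(BJ)/def2-SVP in the gas phase. From 2.1 kcal/mol to 8.5 kcal/mol run the middle eight tenths of the card's barriers; the median of all is 5.7 kcal/mol. The card checks itself: one member is left out and estimated by the median of the rest, and so each in turn; the mean miss is 2.3 kcal/mol, and 47% of the members are met within two kcal/mol. Estimated from the other members alone, this reaction's barrier is 5.6 kcal/mol. Computed for this reaction itself, the barrier is 6.9 kcal/mol. Against the card's middle eight tenths this barrier lies inside the span. 1.3 kcal/mol too low: so the estimate came out, a miss smaller than the card's mean error of 2.3 kcal/mol. At the saddle point, eight of ten of the card's reactions show C6-N5 at 1.96 Å to 2.38 Å; estimate 2.11 Å, calculation 1.94 Å; eight of ten of the card's reactions show N9-C8 at 2.14 Å to 2.70 Å; estimate 2.34 Å, calculation 2.77 Å. Which of the two forming bonds is the longer, the estimate has right: N9-C8.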